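What sits on the reacting atoms? The step as drawn is `c1ccc([C@@H](N(C([CH2:6][Cl:5])=O)c2ccc(-n3cccc3)cc2)C(N[C@H](c2ccccc2)C)=O)cn1.C[S-:8]>>O=C(N[C@H](c1ccccc1)C)[C@@H](c1cccnc1)N(C(=O)[CH2:6][S:8]C)c1ccc(cc1)-n1cccc1.[Cl-:5]`. C6 bears Cl5, two hydrogens and the carbonyl carbon of an amide whose nitrogen carries no hydrogen. S8 of the methanethiolate bears a methyl group and the negative charge.

As drawn, the step is a displacement of chloride from a chloroacetamide by a thiolate.

Which bonds change? Two of them: C6-S8 forms and C6-Cl5 breaks.

What should the structures make of this? The forecaster reasoned that the adjacent carbonyl should help, because its empty orbital would mix with the breaking carbon-chlorine bond. It expected the amide nitrogen to blunt this effect somewhat. A bare thiolate should be very reactive. The forecaster thought the step should be clearly exothermic. That should favour a low intrinsic barrier and an early transition state. The forecaster argued that the anion's stabilisation by the substrate would be partly given up at the attack geometry. It expected that loss to raise the barrier. The forecaster concluded that these effects would balance in a single estimate for the barrier. An early transition state should stretch C6-Cl5 only moderately. C6-S8 should be long there compared with the product.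

How long are the two bonds? For scale, the computation returns C6-Cl5 of length 1.83 Å at the path's reactant end and C6-S8 measuring 1.82 Å at the product end of the path.

What of the saddle point? The computed structure shows a C6-S8 length of 2.57 Å and C6-Cl5 at 2.11 Å at the saddle point.

The guess of 2.60 Å for C6-S8 proved 0.03 Å too long. On the breaking bond, the guess of 2.22 Å for C6-Cl5 was 0.11 Å too long.

How far have the two bonds changed? GFN2-xTB provided both the charges and the Wiberg bond orders. The same structure shows a bond order of 0.31 for C6-S8 at the saddle point and a bond order of 0.55 for C6-Cl5.

Which way does charge move between the partners? The methanethiolate has given up charge at the transition state, and the substrate has taken up charge at the transition state.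

How high is the barrier? A neural network potential named OrbMol v2 yielded the coordinates and energies. The measure is gas-phase electronic energy, from the two partners' complex, unless said otherwise. The computation yields a barrier of 3.3 kcal/mol. The blind guess of 8.0 kcal/mol for the barrier ended up 4.7 kcal/mol too high. The barrier is that of a single starting conformer. The potential was trained to match ωB97M-V with def2-TZVPD.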